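`FC(F)(F)[C:3]([CH:1]=[C:10]=[O:2])=[O:5].Cl[C:7]#[CH:4]>>FC(F)(F)[c:3]1[cH:1][c:10](=[O:2])[cH:4][c:7](Cl)[o:5]1`

`Cl[C:3]([CH:1]=[C:10]=[O:2])=[O:5].Cl[C:7]#[CH:4]>>Cl[c:3]1[cH:1][c:10](=[O:2])[cH:4][c:7](Cl)[o:5]1`

The two reactions drawn here belong to one class: read from left to right, each is a [4+2] cycloaddition of an alpha-oxoketene with an alkyne to a 4H-pyran-4-one.

Same in both: the alkyne, with chlorine on C7 and hydrogen on C4, and the ketene unit of the other molecule, where C1 is double-bonded to C10 and C10 to O2. C1 carries a hydrogen and is bonded to C3, the carbonyl carbon that holds O5. The alkyne adds across the stretch O5, C3, C1, C10. Two bonds form, O5-C7 and C10-C4, and as drawn no bond breaks outright. C3-C1 rises to a double bond. O5-C3 drops to a single bond, and so does C1-C10. C7-C4, a triple bond in the alkyne, is a double bond in the product.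

The one change is the group on C3: a trifluoromethyl group in the trifluoromethyl member, a chlorine in the chloro member. C3 is an end of neither new bond; it sits directly next to O5, an end of O5-C7.

Each member's product is a six-membered ring with one oxygen in it. The ring runs O5, C3, C1, C10, C4, C7, with O2 as the carbonyl oxygen on C10, chlorine on C7 and hydrogens on C1 and C4. C3 still carries the varied group there.

For either member a barrier is the height above the separated molecules; the geometries come from B3LYP-D3(BJ)/def2-SVP for both levels; two barriers that lie 1.0 kcal/mol or less apart count as too close to call; the barriers are given in electronic energy, in the gas phase.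

At M06-2X/def2-TZVP, the trifluoromethyl member has a barrier of 22.0 kcal/mol and the chloro member one of 24.6 kcal/mol; the trifluoromethyl member's is the lower by 2.6 kcal/mol.

At ωB97M-V/def2-TZVP the barrier is 21.2 kcal/mol for the trifluoromethyl member and 24.0 kcal/mol for the chloro member: the two lie 2.8 kcal/mol apart, and the trifluoromethyl member has the lower barrier.

From M06-2X/def2-TZVP to ωB97M-V/def2-TZVP the trifluoromethyl member's barrier moves by -0.8 kcal/mol and the chloro member's by -0.6 kcal/mol; taken as the chloro member's barrier less the trifluoromethyl member's, the gap is +2.6 kcal/mol at M06-2X/def2-TZVP and +2.8 kcal/mol at ωB97M-V/def2-TZVP, a move of 0.2 kcal/mol.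

Across 335 counted pairs of 231 reactions in this class, 0.9 kcal/mol is the median size of a barrier's move and 0.3 kcal/mol that of a gap's; eight of ten gaps move by 0.5 kcal/mol or less; counted over the 232 pairs whose gap is called at M06-2X/def2-TZVP: the same order at ωB97M-V/def2-TZVP in 213, the other order in none, too close to call in 19; this pair is among those counted.

With a further pair of the class in view, the gap at ωB97M-V/def2-TZVP is usually found within 0.5 kcal/mol of the gap at M06-2X/def2-TZVP; the barriers themselves move at least twice as far: 0.9 kcal/mol in the median against 0.3 kcal/mol; none of these numbers says how accurate either level is.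

This pair's gap moves by 0.2 kcal/mol, within the allowance of 0.5 kcal/mol; the trifluoromethyl member has the lower barrier at M06-2X/def2-TZVP and at ωB97M-V/def2-TZVP alike: the order holds.

How often such an estimate holds was counted on some computed cases of the class; for further cases it may hold less often.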